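As drawn, `[CH2-:7][N+:8]#[C:5]C` carries a formally negative methylene carbon, C7, bonded to a positively charged nitrogen, N8, which is triply bonded to C5; C5 bears a methyl group. The other molecule, `C/[CH:4]=[CH:9]/C=O`, has a carbon-carbon double bond between C4, which bears a methyl group, and C9, which bears the aldehyde group. For naming, partner A is `[CH2-:7][N+:8]#[C:5]C`, which bears C5, C7 and N8, and partner B is `C/[CH:4]=[CH:9]/C=O`, which bears C4 and C9. In the product `C[C:5]1=[N:8][CH2:7][C@@H:9](C=O)[C@@H:4]1C` a five-membered ring has been closed. Two bonds are needed for that: C5-C4 forms and C7-C9 forms. The double bond C4-C9 drops to a single bond, and the triple bond C5-N8 drops to a double bond.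

From the structures alone, the forecaster reasoned that the ylide would donate electrons into the empty orbital of the enal. It reasoned that this orbital would be concentrated on C4, so that C5-C4 should be the more advanced of the two new bonds at the transition state. The methyl group on C4 was expected to lengthen that bond slightly. The forecaster thought that such a pairing should cost little electronically, and it reasoned that the free-energy cost from the complex would come mainly from organising the two molecules.

What does the saddle point look like, with the aldehyde group s-trans to the C4-C9 double bond? In the optimised structure C7-C9 at the transition state, 2.71 Å, is longer than C5-C4, 2.33 Å. For the contact at the methyl-bearing carbons, the blind forecast of 2.20 Å for C5-C4 at the transition state was 0.13 Å too short, which counts as a hit. The forecast of 2.55 Å for C7-C9 was 0.16 Å too short. A note on definitions comes next: bond orders are Wiberg bond orders in the IAO basis, at B3LYP-D3(BJ)/def2-SVP. On that scale C5-C4 has made 25% of its change in bond order at the transition state, and C7-C9 has made 14% of its change in bond order. Concerning the relative advance of the two bonds, the blind forecast that C5-C4 would be further along than C7-C9 at the transition state has the numbers leaning in its favour: they put C5-C4 ahead, though not by enough on every measure for a firm call. Along the reaction coordinate the saddle point is early, and along the path the bonds change in one stage.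

Which direction of electron flow do the frontier orbitals of the separate molecules point to? According to the calculation, the gap from the HOMO of partner B to the LUMO of partner A at B3LYP-D3(BJ)/def2-SVP, 6.8 eV, is larger than the gap from the HOMO of partner A to the LUMO of partner B at B3LYP-D3(BJ)/def2-SVP, 3.7 eV.

How high is the climb? The convention comes before any energy: what follows is free energy (low modes after Grimme, 1 atm) at ωB97M-V/def2-TZVP on geometries from B3LYP-D3(BJ)/def2-SVP in the gas phase wherever nothing else is named, with each barrier counted from the complex of the two partners. The step has an 8.3 kcal/mol barrier in free energy (low modes after Grimme, 1 atm) above the complex of the two partners at ωB97M-V/def2-TZVP//B3LYP-D3(BJ)/def2-SVP in the gas phase. As to this height, the blind forecast of 13.0 kcal/mol for the barrier in free energy (low modes after Grimme, 1 atm) above the complex of the two partners at ωB97M-V/def2-TZVP//B3LYP-D3(BJ)/def2-SVP in the gas phase was 4.7 kcal/mol too high. The ring closure ends with a reaction energy of -61.4 kcal/mol in free energy (low modes after Grimme, 1 atm) between the minima at the two ends of the path at ωB97M-V/def2-TZVP//B3LYP-D3(BJ)/def2-SVP in the gas phase.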